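`[Rh+2:1]<-1<-2<-3<-4(<-[n:4]5c(cc(C(=O)O)c6cnn(c56)Cc5ccncc5)-c5[cH:6]cco5)(<-[c]5([c]4(C)[c]1([c]2(C)[c-]35C)C)C)[O:3]C(C(C)(C)C)=[O:5]`

A: The organic partner is a pyridine ring fused to a pyrazole, and it sits on rhodium through the pyridine nitrogen N4. The pyridine ring also carries a carboxylic acid group, and a pyrazole nitrogen carries a pyridylmethyl group. On the carbon beside N4 hangs a furan. Here is the step: `[Rh+2:1]<-1<-2<-3<-4(<-[n:4]5c(cc(C(=O)O)c6cnn(c56)Cc5ccncc5)-c5[cH:6]cco5)(<-[c]5([c]4(C)[c]1([c]2(C)[c-]35C)C)C)[O:3]C(C(C)(C)C)=[O:5]>>[Rh+2:1]<-1<-2<-3<-4<-5(<-[O:3]=C([OH:5])C(C)(C)C)([c:6]6ccoc6-c6cc(c7c(n(Cc8ccncc8)nc7)[n:4]16)C(O)=O)<-[c]1(C)[c]2([c]5([c]4(C)[c-]31C)C)C`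

B: What supplies the shapes and energies?

A: Both geometries and energies were produced by a neural network potential, OrbMol v2.

B: What else sits on the metal?

A: At the start Rh1 bears pentamethylcyclopentadienyl and pivalate. O3 is the pivalate oxygen on the metal, and O5 is its partner, which points outward.

B: And the furan? Does the drawing give every contact at the start?

A: C6 is the furan carbon next to the one joined to the pyridine ring, and it carries H6. Though it is not drawn, at the start C6 is in contact with Rh1.

B: Which atoms move?

A: By the drawing, Rh1-C6 and H6-O5 form, and C6-H6 breaks.

B: What do we call that?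

A: The drawing shows a metalation of an aromatic carbon by rhodium, with the proton passed to a bound carboxylate.

B: Is the chelate opening counted here?

A: Opening the carboxylate chelate comes before this step and is not in the barrier.

B: And the charge?

A: The whole is a cation with one charge, taken without a counterion.

B: How does the carbon reach the metal?

A: Rh1-C6 goes from 2.61 Å through 2.23 Å in the transition structure to 2.03 Å. The angle N4-Rh1-C6 is 78° in the transition structure and 78° after the step. At the end, N4, Rh1 and C6 sit together in a new ring with the furan and pyridine carbons.

B: And the hydrogen on its way across?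

A: Before the step C6-H6 is 1.08 Å, at the saddle point 1.33 Å. H6-O5 is 1.29 Å at the saddle point and 0.98 Å after the step. The angle C6-H6-O5 is 170° at the saddle point.

B: What becomes of the pivalate on the metal?

A: Rh1-O3 is 2.05 Å before the step, 2.11 Å at the transition state and 2.17 Å after the step. The angle O3-Rh1-C6 is 97° at the saddle point. After the step it is pivalic acid, held through O3, with the former H6 on O5.

B: How were the energies treated?

A: OrbMol v2 aims to copy ωB97M-V/def2-TZVPD, and a small network trained at this level on similar steps corrected the electronic energies. Zero-point energy is missing from the electronic energies, and a hydrogen moves in this step.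

B: Where do we count from, and what does the path cross?

A: Gas-phase electronic energy is meant, counted from the first minimum. The path crosses a saddle point 6.9 kcal/mol above the start. The barrier rests on a single starting conformer.

B: And the far side?

A: The second minimum sits 8.9 kcal/mol below the first. The product faces a return barrier of 15.8 kcal/mol.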